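Shown `C[C:7](C[CH2:3][C:5](C)(O)[NH2:6])=[O:2]>>[H]/[N:6]=[C:5](\C)O.C[C:7]1([OH:2])C[CH2:3]1`, the forecaster thought of a retro-ene fragmentation around a cyclic array of six atoms. The structures fix the cast. C5 carries a methyl group, a hydroxyl group, the nitrogen N6 and the methylene carbon C3. C3 is joined through one further methylene to C7, the carbonyl carbon of a ketone, whose oxygen is O2. H6 is one of the two hydrogens on N6. Two bonds break, C5-C3 and N6-H6, and two bonds form, C3-C7 and O2-H6. C5-N6 rises to a double bond and C7-O2 drops to a single bond. The reacting atoms form a ring of six: H6, N6, C5, C3, C7 and O2. With only one methylene between C3 and C7, the new bond closes a three-membered ring, so the carbon fragment leaves as a cyclopropanol. The nitrogen fragment keeps the hydroxyl and methyl groups on C5 and leaves as an imidic acid, the enol form of an amide.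

The forecaster reasoned that this exchange would cost dearly. It reasoned that the ketone's carbon-oxygen double bond would be sacrificed for a three-membered ring and a single carbon-oxygen bond. The new carbon-nitrogen double bond at C5 should give some compensation for that loss. The handover of H6 should be costly as well, since a poorly acidic amine hydrogen would have to reach a weakly basic ketone oxygen. Bending the chain so that C3 could reach C7 while H6 bridged N6 and O2 should add a further cost. The forecaster guessed a value for the barrier from these costs. It reasoned that the step would be endothermic, trading a ketone and a hemiaminal for a small-ring alcohol and an imidic acid. A transition state on such a step should resemble the products, and the forecaster concluded that it would be late. The forecaster pictured C5-C3 largely broken at that point and N6-H6 clearly stretched. The forecaster guessed a length for each of these two bonds.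

How high is the climb from the reactant? For the energies, energies are given in electronic energy at ωB97M-V/def2-TZVP//B3LYP-D3(BJ)/def2-SVP in the gas phase, unless something else is named, and a barrier is counted from the minimum at the reactant end of the path. On the geometries optimised at B3LYP-D3(BJ)/def2-SVP, the saddle point's and those of the minima on both sides, the barrier in electronic energy above the minimum at the reactant end of the path in the gas phase comes to 67.7 kcal/mol at B3LYP-D3(BJ)/def2-SVP, 74.0 kcal/mol at M06-2X/def2-TZVP and 75.4 kcal/mol at ωB97M-V/def2-TZVP. The blind forecast of 58.0 kcal/mol for the barrier in electronic energy above the minimum at the reactant end of the path at ωB97M-V/def2-TZVP//B3LYP-D3(BJ)/def2-SVP in the gas phase was 17.4 kcal/mol too low. The full step comes with a reaction energy of 25.6 kcal/mol in electronic energy between the minima at the two ends of the path at ωB97M-V/def2-TZVP//B3LYP-D3(BJ)/def2-SVP in the gas phase.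

What moves at the saddle point? The optimised structure there carries a single imaginary frequency of 1230i cm-1. Which of the four bonds carry that mode? Of the stretching of the four forming and breaking bonds in the imaginary mode, N6-H6 makes up 50%, and of the stretching of the four forming and breaking bonds in the imaginary mode, O2-H6 makes up 49%. Of the stretching of the four forming and breaking bonds in the imaginary mode, C5-C3 makes up 0%, and of the stretching of the four forming and breaking bonds in the imaginary mode, C3-C7 makes up 0%.

The geometry comes next. For the carbon-carbon bond that breaks, the path starts with C5-C3 at 1.55 Å at the reactant end of the path and the saddle point has C5-C3 at 2.67 Å at the transition state. The forecast of 2.20 Å for C5-C3 was 0.47 Å too short. The bond from nitrogen to H6 opens the path with N6-H6 at 1.02 Å at the reactant end of the path and comes to the saddle point with N6-H6 at 1.31 Å at the transition state. The forecast of 1.30 Å for N6-H6 was 0.01 Å too short, which counts as a hit. On the forming side, the saddle point has C3-C7 at 2.24 Å and O2-H6 at 1.19 Å. The path then ends with C3-C7 at 1.51 Å at the product end of the path and O2-H6 at 0.98 Å.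

For bonding and charge, the bond orders are of Wiberg's kind, in the IAO basis and the charges are IAO charges, at B3LYP-D3(BJ)/def2-SVP. Among the charges, the path starts with C3 with a charge of -0.26 e at the reactant end of the path and arrives at the saddle point with C3 with a charge of -0.58 e at the transition state. For the migrating hydrogen, the same two points give H6 with a charge of 0.25 e at the reactant end of the path and H6 with a charge of 0.30 e at the transition state. The nitrogen it leaves shows N6 with a charge of -0.55 e at the reactant end of the path and N6 with a charge of -0.46 e at the transition state. The oxygen it approaches shows O2 with a charge of -0.41 e at the reactant end of the path and O2 with a charge of -0.43 e at the transition state.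

How far has each bond come at the saddle point? The bond order of N6-H6 at the transition state, 0.44, is larger than that of C5-C3, 0.16. The bond order of C3-C7 at the transition state, 0.32, is smaller than that of O2-H6, 0.44. The remaining pair of changing bonds has C5-N6 with a bond order of 1.56 at the transition state and C7-O2 with a bond order of 1.43. Along the path the bonds change in one stage. Along the path C3-C7 lags behind C5-C3, and along the path N6-H6 and O2-H6 change together. Counted bond by bond, C5-C3 has made 83% of its change in bond order at the transition state, and N6-H6 has made 58% of its change in bond order. For the two bonds that form, O2-H6 has made 57% of its change in bond order, and C3-C7 has made 33% of its change in bond order. The four forming and breaking bonds have made 58% of their change in bond order on average, and the saddle point has a synchronicity of 0.85 at the transition state. The blind forecast that the transition state would be late does not hold: this is a central transition state.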